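A forecaster given this step could see the structures, the bonds that change, the level of theory and the medium. It could see no number of the calculation: no barrier, no distance at the saddle point, no bond order and no charge. The step as drawn is `COC(=O)[C@H]1[C@H]([N+](=O)[O-])[C@H:2]2[CH:6]=[N:8][C@@H:3]1[N:9]=[N:4]2>>COC(=O)[C@H]1[C@H]([N+](=O)[O-])[CH:2]=[CH:6][N:8]=[CH:3]1.[N:4]#[N:9]`. The step drawn here, read from left to right, is a retro-Diels-Alder loss of dinitrogen from the bridged adduct of an azine and an alkene or allene. The reactant, `COC(=O)[C@@H]1[C@@H:3]2[N:8]=[CH:6][C@@H:2]([N:4]=[N:9]2)[C@H]1[N+](=O)[O-]`, is a bridged bicycle with a six-membered ring that holds one nitrogen and carries the methyl ester and the nitro group on two neighbouring saturated carbons. Within that ring, C6 is double-bonded to N8. The nitro group stands on the carbon next to C2, and the ester stands on the carbon next to C3. N8 is bonded to C3, and C6 is bonded to C2. A bridge of two doubly bonded nitrogens, N4 and N9, spans C2 and C3, with N4 on C2 and N9 on C3. Two bonds break, C2-N4 and N9-C3, and the bridge leaves as `[N:4]#[N:9]`. N4-N9 becomes a triple bond. C2-C6 rises to a double bond, C3-N8 rises to a double bond, and N8-C6 drops to a single bond. What stays behind is `COC(=O)[C@@H]1C=NC=C[C@H]1[N+](=O)[O-]`, a six-membered ring that still carries the ester and the nitro group on their two saturated carbons.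

The forecaster reasoned that the step should be strongly exothermic, since the triple bond of dinitrogen would form and a conjugated azadiene would result. It argued that so stable a departing molecule should keep the barrier in check. The forecaster judged that the ester and nitro groups should have only a slight effect, since neither would stand on a breaking bond. At most they might ease the climb a little through inductive weakening of the carbon-nitrogen bonds. The forecaster concluded that the transition state should be early. Both carbon-nitrogen bonds should be only moderately stretched at that point. The forecaster reasoned that the two breaking bonds would differ. It thought that conjugation of the developing double bond between N8 and C3 with the departing nitrogen should make N9-C3 somewhat longer than C2-N4 at the saddle point. The forecaster concluded with one figure for the barrier and one for each of the two lengths.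

The calculation now takes over from the structures. The saddle point has a single imaginary frequency of 493i cm-1, and the path runs in one stage. Energies are given in electronic energy at ωB97M-V/def2-TZVP//B3LYP-D3(BJ)/def2-SVP in the gas phase and a barrier is counted from the minimum at the reactant end of the path, unless something else is named. The climb from the bridged adduct to this saddle point amounts to a barrier of 9.7 kcal/mol above the minimum at the reactant end of the path, in electronic energy at ωB97M-V/def2-TZVP//B3LYP-D3(BJ)/def2-SVP in the gas phase. The blind forecast of 21.0 kcal/mol for the barrier in electronic energy above the minimum at the reactant end of the path at ωB97M-V/def2-TZVP//B3LYP-D3(BJ)/def2-SVP in the gas phase came out 11.3 kcal/mol too high. The whole step carries a reaction energy of -36.6 kcal/mol between the minima at the two ends of the path, in electronic energy at ωB97M-V/def2-TZVP//B3LYP-D3(BJ)/def2-SVP in the gas phase.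

Next comes the geometry of the two breaking bonds. The bond at C2 runs from a C2-N4 distance of 1.52 Å at the reactant end of the path to a C2-N4 distance of 1.87 Å at the transition state. The forecast of 1.95 Å for C2-N4 came out 0.08 Å too long, which counts as a hit. The bond at C3 runs from an N9-C3 distance of 1.51 Å at the reactant end of the path to an N9-C3 distance of 1.76 Å at the transition state. The forecast of 2.05 Å for N9-C3 came out 0.29 Å too long. Set side by side, N9-C3 at the transition state, 1.76 Å, is shorter than C2-N4, 1.87 Å. The forecaster's guess that N9-C3 would be the longer bond does not hold. The motion across the saddle point involves both bonds: C2-N4 makes up 58% of the stretching of the two breaking bonds in the imaginary mode, and N9-C3 makes up 42% of the stretching of the two breaking bonds in the imaginary mode.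

The electronic picture at the same point comes from the bond orders, and the bond orders are of Wiberg's kind, in the IAO basis and the charges are IAO charges, at B3LYP-D3(BJ)/def2-SVP. The two breaking bonds show a bond order of 0.56 for C2-N4 at the transition state and a bond order of 0.62 for N9-C3. Around the ring, the saddle point has a bond order of 1.24 for C2-C6 and a bond order of 1.25 for C3-N8. The departing nitrogen pair has a bond order of 2.33 for N4-N9, and the ring link between the remaining atoms has a bond order of 1.60 for N8-C6. How far have the breaking bonds come? Bond by bond, C2-N4 has made 39% of its change in bond order, and N9-C3 has made 33% of its change in bond order. The two breaking bonds have made 36% of their change in bond order on average, with a synchronicity of 0.92 at the transition state. The blind forecast that the transition state would be early holds: this is an early transition state.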